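`c1coc([C:3]2=[CH:7][C@@H:5]([SiH3:2])[CH:8]=[CH:6]2)n1`

The reactant is built on a five-membered carbon ring bearing two substituents. The oxazolyl group sits on C3, a doubly bonded ring carbon. The silyl group sits on C5, the saturated ring carbon, which also carries a hydrogen. C7 links C3 to C5, and C8 is the other neighbour of C5. C8 is doubly bonded to C6, and C6 is joined to C3.

The reaction as drawn is `c1coc([C:3]2=[CH:7][C@@H:5]([SiH3:2])[CH:8]=[CH:6]2)n1>>c1coc([C:3]2=[CH:6][C@H:8]([SiH3:2])[CH:5]=[CH:7]2)n1`.

The step drawn here, read from left to right, is a [1,5]-sigmatropic shift of a silyl group around a cyclopentadiene ring.

Si2-C8 forms and Si2-C5 breaks in the same step. C5-C7 rises to a double bond, as does C6-C3, while C8-C6 and C3-C7 each drop to a single bond.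

The forecaster reasoned that silicon should be a good migrating group. Its large, diffuse valence orbitals should bond to two carbons at once, and the carbon-silicon bond was thought to be weak and polarizable. A transition state with silicon bridging C5 and C8 should then not be costly. The forecaster judged the oxazolyl group mildly electron-withdrawing. That group should stabilise the partial negative character on the ring carbons as silicon detaches, and it should ease the barrier. For the two ends of the step, the product would again carry the oxazolyl group on a doubly bonded ring carbon, with the silyl-bearing carbon one atom removed. The forecaster concluded that the two sides would differ only at the stereocentre and would be equal in energy.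

A number for the climb needs its convention: unless something else is named, an energy here is an electronic energy at ωB97M-V/def2-TZVP on geometries from B3LYP-D3(BJ)/def2-SVP in the gas phase, and a barrier is counted from the reactant at its lowest located minimum. For the saddle point of this shift, the calculation gives a barrier in electronic energy above the reactant at its lowest located minimum at ωB97M-V/def2-TZVP//B3LYP-D3(BJ)/def2-SVP in the gas phase that comes to 12.8 kcal/mol.

The blind forecast of 14.0 kcal/mol for the barrier in electronic energy above the reactant at its lowest located minimum at ωB97M-V/def2-TZVP//B3LYP-D3(BJ)/def2-SVP in the gas phase lies 1.2 kcal/mol over the calculated value and counts as a hit.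

The same geometries can be scored at other levels, and the barrier in electronic energy above the reactant at its lowest located minimum in the gas phase, always with the saddle point and the minima on both sides as optimised at B3LYP-D3(BJ)/def2-SVP, comes to 14.4 kcal/mol at B3LYP-D3(BJ)/def2-SVP, 11.8 kcal/mol at M06-2X/def2-TZVP, 12.0 kcal/mol at PBE0-D3(BJ)/def2-SVP, 14.6 kcal/mol at ωB97X-D/6-311+G(d,p) and 12.8 kcal/mol at ωB97M-V/def2-TZVP. Read as differences, set against B3LYP-D3(BJ)/def2-SVP, M06-2X/def2-TZVP//B3LYP-D3(BJ)/def2-SVP lowers the barrier, counted from the reactant at its lowest located minimum, by 2.7 kcal/mol, both in electronic energy in the gas phase. Likewise, set against B3LYP-D3(BJ)/def2-SVP, PBE0-D3(BJ)/def2-SVP//B3LYP-D3(BJ)/def2-SVP lowers the barrier, counted from the reactant at its lowest located minimum, by 2.5 kcal/mol, both in electronic energy in the gas phase. For the remaining functional, set against B3LYP-D3(BJ)/def2-SVP, ωB97X-D/6-311+G(d,p)//B3LYP-D3(BJ)/def2-SVP moves the barrier, counted from the reactant at its lowest located minimum, by 0.2 kcal/mol, which counts as about the same, both in electronic energy in the gas phase.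

The medium comes last. Going from the gas phase to a conductor-like polarizable continuum model of acetonitrile at B3LYP-D3(BJ)/def2-SVP, in electronic energy, moves the barrier, counted from the reactant at its lowest located minimum, by 0.5 kcal/mol, which counts as about the same, and going from the gas phase to the SMD (solvation model based on density) continuum model of acetonitrile at B3LYP-D3(BJ)/def2-SVP, in electronic energy, moves the barrier, counted from the reactant at its lowest located minimum, by 0.5 kcal/mol, which counts as about the same. With the other solvent, going from the gas phase to a conductor-like polarizable continuum model of toluene at B3LYP-D3(BJ)/def2-SVP, in electronic energy, moves the barrier, counted from the reactant at its lowest located minimum, by 0.3 kcal/mol, which counts as about the same, and going from the gas phase to the SMD (solvation model based on density) continuum model of toluene at B3LYP-D3(BJ)/def2-SVP, in electronic energy, moves the barrier, counted from the reactant at its lowest located minimum, by 0.1 kcal/mol, which counts as about the same.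

The step ends with a reaction energy in electronic energy between the minima at the two ends of the path at ωB97M-V/def2-TZVP//B3LYP-D3(BJ)/def2-SVP in the gas phase that comes to 0.6 kcal/mol. Beside it stands a reaction energy in electronic energy between the minima at the two ends of the path at B3LYP-D3(BJ)/def2-SVP in the gas phase that comes to 0.5 kcal/mol. The calculation also holds a reaction energy in electronic energy between the separate, relaxed molecules of the two sides at ωB97M-V/def2-TZVP//B3LYP-D3(BJ)/def2-SVP in the gas phase that comes to 0.0 kcal/mol.

The blind forecast of 0.0 kcal/mol for the reaction energy in electronic energy between the separate, relaxed molecules of the two sides at ωB97M-V/def2-TZVP//B3LYP-D3(BJ)/def2-SVP in the gas phase is exactly the calculated value and counts as a hit.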